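Start with the drawing in front of you, `C[CH2:3][CH2:8][CH:6](O)[CH3:1]>>O[CH:6]=[CH2:1].C[CH:3]=[CH2:8].[H][H]`, and read off the groups at the reacting atoms. C6 carries a hydroxyl group and one hydrogen, C1 is the methyl carbon joined to C6, C3 carries a methyl group, and C8 is the methylene carbon between C3 and C6.

The bonds that change in this step: a hydrogen-hydrogen bond forms, a carbon-carbon bond breaks, two carbon-hydrogen bonds break and two carbon-carbon single bonds become double bonds; the members of its class, steps that start from one molecule, drawn from two public data sets and recomputed here, share this pattern. The class takes in which changing bonds share an atom and leaves out all else in a structure; in size the members go up to 8 non-hydrogen atoms.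

What is the reactant, then? It is an alcohol on a chain of five carbons, and the hydroxyl group stands on the carbon next to the methyl end at C1. Where do the hydrogens of the new molecule come from? They come from two different carbons: C1-H1 breaks at the methyl carbon, C3-H3 breaks at the methylene carbon, and H3-H1 forms. Which bond of the chain is lost? C6-C8 breaks, and that parts the chain into two fragments. How many atoms make up the ring at the saddle point? H3, C3, C8, C6, C1 and H1 form a ring of six atoms there.

And what is new in the products? One molecule has become three. C6-C1 rises to a double bond in ethenol, where C1 bears two hydrogens and C6 bears the hydroxyl group and one hydrogen. C8-C3 rises to a double bond in propene, where C8 bears two hydrogens and C3 bears the methyl group and one hydrogen. H3 and H1 leave as dihydrogen.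

In this class one molecule passes through the saddle point; its barriers here are measured from the minimum at the reactant end of the path, at B3LYP-D3(BJ)/def2-SVP, on that level's own geometries and harmonic frequencies, the gas ideal at 1 atm, 298.15 K. A free energy of activation holds more than the electronic barrier: the changes in zero-point energy and thermal enthalpy, and the entropy change times minus the temperature. In electronic energy the barrier is 90.9 kcal/mol, in free energy 82.8 kcal/mol: this step's correction comes to -8.1 kcal/mol. The entropy term alone comes to -0.8 kcal/mol: a single molecule keeps its translation and nearly all its rotation on the way to the saddle point. Over 32 counted steps of the class: a median correction of -7.0 kcal/mol, -8.3 kcal/mol to -5.2 kcal/mol for four in five; this step's correction lies inside that range. On a further step of the class take 7.0 kcal/mol off the electronic barrier and keep a margin of 1.8 kcal/mol: that held in at least four of five counted steps. On this step the rule predicts 83.9 kcal/mol, the calculation finds 82.8 kcal/mol, 1.1 kcal/mol away, inside the margin. B3LYP-D3(BJ)/def2-SVP puts this step's electronic barrier too low: on the same geometries ωB97M-V/def2-TZVP gives 99.4 kcal/mol.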